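What could the forecaster see? The drawn structures, the bonds that change, and the question. No energy, no length, no bond order. I start from the same place.

The reactant is `[H]/[N:4]=[CH:6]\[C:7](=C)[CH2:9][NH2:1]`. I read the chain. N1 carries H1. N1 is bonded to C9, a methylene carbon. C9 is bonded to C7, which also bears a terminal methylene group through a double bond. C7 is bonded to C6. C6 is doubly bonded to N4. I count the atoms from H1 round to N4: H1, N1, C9, C7, C6, N4. Six atoms, and they can close into a loop if H1 reaches over to N4.

Now the products. One is `[NH:1]=[CH2:9]`. The other is `C=[C:7]=[CH:6][NH2:4]`. I list what must happen. N4-H1 forms. N1-H1 breaks. C9-C7 breaks. C9-N1 rises to a double bond. C7-C6 rises to a double bond. C6-N4 drops to a single bond. One molecule becomes two.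

Here is the forecast, retold. The forecaster reasoned that a strong carbon-carbon single bond has to be cleaved while a hydrogen moves between two nitrogens. It reasoned that there would be no charge separation to steady the saddle point, so the climb should be a hard one. The forecaster thought that handing the hydrogen from one nitrogen to the other would cost nothing much in bond energy. It argued that building a cumulated diene should cost energy, and that making two molecules from one should put the products above the reactant. From this the forecaster concluded that the saddle point should look like the products. It pictured the carbon-carbon bond as strongly stretched there, and it pictured the new bond to hydrogen as already rather short. Those were its commitments: a barrier, two lengths, and a late position.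

Now I go through the calculation, item by item. Geometry comes before energy.

I take the breaking carbon-carbon bond. The optimised reactant has a C9-C7 distance of 1.52 Å at the reactant end of the path. At the saddle point I find a C9-C7 distance of 2.28 Å at the transition state. The forecast of 2.15 Å for C9-C7 was 0.13 Å too short, which counts as a hit.

Next the hydrogen. It starts on N1, with an N1-H1 distance of 1.02 Å at the reactant end of the path. The saddle point shows an N4-H1 distance of 1.29 Å at the transition state. On this length, the forecast of 1.35 Å for N4-H1 was 0.06 Å too long, which counts as a hit. I set the two bonds to H1 side by side: N4-H1 at the transition state, 1.29 Å, and N1-H1, 1.29 Å, are about the same. In the product the bond settles at an N4-H1 distance of 1.01 Å at the product end of the path.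

Lengths are one measure. I want a second one. A word on terms: by bond order is meant the Wiberg bond order in the IAO basis, by charge the IAO charge, at B3LYP-D3(BJ)/def2-SVP. For the hydrogen's new bond, N4-H1 has covered 47% of the way to its product bond order at the transition state. For its old bond, N1-H1 has covered 50% of the way to its product bond order. For the carbon-carbon bond, C9-C7 has covered 69% of the way to its product bond order. The bonds that only change order are also in motion: the ring carries a C9-N1 bond order of 1.55, a C7-C6 bond order of 1.50 and a C6-N4 bond order of 1.37. I average over the three bonds that form or break: the three forming and breaking bonds have made 55% of their change in bond order on average. As for the course of the path, along the path the bonds change in one stage.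

Where does that place the saddle point? The blind forecast that the transition state would be late does not hold: the transition state is central.

A look at the charges, each atom against itself. H1 carries 0.23 e on H1 at the reactant end of the path and 0.24 e on H1 at the transition state. For the nitrogen that gives the hydrogen up I read -0.54 e on N1 at the reactant end of the path and -0.44 e on N1 at the transition state. The nitrogen that takes it has -0.41 e on N4 at the reactant end of the path and -0.50 e on N4 at the transition state.

Now energy. The convention, once: unless something else is named, an energy here is an electronic energy at ωB97M-V/def2-TZVP on geometries from B3LYP-D3(BJ)/def2-SVP in the gas phase, and a barrier is counted from the minimum at the reactant end of the path. I ask about the ends of the path. The fragmentation comes with a 34.4 kcal/mol reaction energy in electronic energy between the minima at the two ends of the path at ωB97M-V/def2-TZVP//B3LYP-D3(BJ)/def2-SVP in the gas phase.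

Then the height of the saddle point. I check how the functionals spread: the barrier in electronic energy above the minimum at the reactant end of the path in the gas phase, always with the saddle point and the minima on both sides as optimised at B3LYP-D3(BJ)/def2-SVP, comes to 57.9 kcal/mol at B3LYP-D3(BJ)/def2-SVP, 63.0 kcal/mol at M06-2X/def2-TZVP and 64.7 kcal/mol at ωB97M-V/def2-TZVP. The value to be judged is a barrier of 64.7 kcal/mol in electronic energy above the minimum at the reactant end of the path at ωB97M-V/def2-TZVP//B3LYP-D3(BJ)/def2-SVP in the gas phase. Against that figure, the blind forecast of 50.0 kcal/mol for the barrier in electronic energy above the minimum at the reactant end of the path at ωB97M-V/def2-TZVP//B3LYP-D3(BJ)/def2-SVP in the gas phase was 14.7 kcal/mol too low.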